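`C[C:4](C)=[S+:2][O-:8].COc1ccc([C:6]#[CH:7])cc1`

Let us put on the board the ring of five atoms in which the bonds change: C4, S2 and O8 from one molecule, C6 and C7 from the other. Here is the reaction as drawn: `C[C:4](C)=[S+:2][O-:8].COc1ccc([C:6]#[CH:7])cc1>>COc1ccc([C:6]2=[CH:7][O:8][S:2][C:4]2(C)C)cc1`. The step drawn here, read from left to right, is a 1,3-dipolar cycloaddition of a sulfine (a thiocarbonyl oxide) to an alkyne.

On the left stands the sulfine `C[C:4](C)=[S+:2][O-:8]`. C4 carries two methyl groups and a double bond to S2, S2 bears a formal positive charge, and O8, singly bonded to S2, bears a formal negative charge. Beside it stands the alkyne `[CH:7]#[C:6]c1ccc(OC)cc1`. C6 and C7 share a triple bond, C7 carries a hydrogen, and C6 carries a benzene ring with a methoxy group para to it.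

The labels tell us who pairs with whom on the right-hand side: O8 ends on C7, and C4 ends on C6. So two new bonds appear in the drawing, C4-C6 and O8-C7. C4-S2 drops to a single bond. C6-C7 is drawn triple on the left and double on the right. The two methyl groups stay on C4, the benzene ring stays on C6, and C7 keeps its hydrogen. On the right the five atoms stand as a ring in the order C4, C6, C7, O8, S2, and the drawn molecule `COc1ccc(C2=COSC2(C)C)cc1` carries no formal charge.

Now to the calculation: what follows is electronic energy at B3LYP-D3(BJ)/def2-SVP in the gas phase wherever nothing else is named, with each barrier counted from the complex of the two partners. Bond orders are Wiberg bond orders in the IAO basis.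

Our eye goes to the two new bonds, C4-C6 and O8-C7. In the calculation, at 1% of the stretch of the path in which the bonds change the electronic energy at B3LYP-D3(BJ)/def2-SVP in the gas phase is 10.9 kcal/mol above the complex of the two partners, with C4-C6 at 2.82 Å (bond order 0.04), O8-C7 at 2.37 Å (0.08).

How high is the barrier that the path has to pass? The calculation gives a 22.2 kcal/mol barrier in electronic energy above the complex of the two partners at B3LYP-D3(BJ)/def2-SVP in the gas phase. Right beside it stands a 31.1 kcal/mol barrier in electronic energy above the complex of the two partners at ωB97M-V/def2-TZVP//B3LYP-D3(BJ)/def2-SVP in the gas phase.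

Where does the transition state lie? The transition state comes at 37% of the stretch of the path in which the bonds change. Judged by how far the bond changes have come, the transition state is early. Along the path the bonds change in one stage.

Back at the board we mark C4-C6 and O8-C7 once more. At 37% of the stretch of the path in which the bonds change the electronic energy at B3LYP-D3(BJ)/def2-SVP in the gas phase is 22.2 kcal/mol above the complex of the two partners, with C4-C6 at 2.45 Å (bond order 0.25), O8-C7 at 1.92 Å (0.42). At 37% of that stretch the path is not yet at its end: the energy there lies 68.9 kcal/mol above the minimum at the product end of the path. For the whole step we have a reaction energy of -46.7 kcal/mol in electronic energy between the minima at the two ends of the path at B3LYP-D3(BJ)/def2-SVP in the gas phase. Oxidised sulfur needs a larger basis than def2-SVP. B3LYP-D3(BJ)/def2-SVP puts this step's reaction energy too low: on the same geometries ωB97M-V/def2-TZVP gives -38.5 kcal/mol.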